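Groups on the reacting atoms come first, all read off `CC(=O)[N-:3][N+:8](C)=[CH2:1].CO/[CH:6]=[CH:4]/C>>CO[C@@H:6]1[CH2:1][N:8](C)[N:3](C(C)=O)[C@H:4]1C`. In `[CH2:1]=[N+:8](C)[N-:3]C(C)=O`, N3 carries an acetyl group and the formal negative charge, N8 carries a methyl group and the formal positive charge, and C1 is a methylene end, double-bonded to N8. In `C/[CH:4]=[CH:6]/OC`, C6 bears a methoxy group and one hydrogen, C4 bears a methyl group and one hydrogen, and the methoxy and methyl groups stand trans across the double bond as drawn. The step drawn here, read from left to right, is a 1,3-dipolar cycloaddition of an azomethine imine to an alkene. The dipole is the three-atom unit N3, N8, C1, with N8 as its middle atom; C6 and C4 are the alkene carbons. The product `CO[C@@H:6]1[CH2:1][N:8](C)[N:3](C(C)=O)[C@H:4]1C` is a neutral five-membered ring of three carbons and two neighbouring nitrogens. On this side, C1-C6 is a new bond, joining the methylene end to the methoxy carbon, and N3-C4 is a new bond, joining the acylated nitrogen to the methyl carbon. C1-N8 drops to a single bond, and C6-C4 drops to a single bond. Both formal charges are gone. C6 and C4 are stereocentres in the product, each drawn with a defined configuration.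

The energies are electronic, in the gas phase; reaction energies are differences between the separate, relaxed molecules of the two sides; both levels are run on one set of geometries, from B3LYP-D3(BJ)/def2-SVP. For this step the calculation gives a reaction energy of -43.2 kcal/mol at M06-2X/def2-TZVP and of -46.2 kcal/mol at ωB97M-V/def2-TZVP; the shift is -3.0 kcal/mol. Over 238 counted steps of this class, the median shift is -2.9 kcal/mol, with eight of ten between -3.4 kcal/mol and -2.3 kcal/mol; this step, one of those counted, lies inside that span. For a further step of this class, the reaction energy at ωB97M-V/def2-TZVP is estimated as the one at M06-2X/def2-TZVP less 2.9 kcal/mol; the margin is 0.6 kcal/mol (how far the span above reaches from its median); that margin is on the change of level alone. Worked on this step, -43.2 kcal/mol less 2.9 kcal/mol makes -46.1 kcal/mol; the value computed at ωB97M-V/def2-TZVP is -46.2 kcal/mol; the difference, 0.1 kcal/mol, is inside the margin.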